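I write the step down and read it: `C[C:2](/[CH:4]=[CH:11]\[CH:8]=[C:5](\C=O)[CH:1]=[CH2:10])=[CH2:7]>>C/[C:2]1=[CH:4]/[CH:11]=[CH:8]\[C:5](C=O)=[CH:1]/[CH2:10][CH2:7]1`.

I start with the bonds. C10-C7 forms, and it is the one new bond as drawn. No bond breaks as drawn. Now the rest of the chain. C2-C7 drops to a single bond. C10-C1 drops to a single bond. C5-C8 drops to a single bond. C11-C4 drops to a single bond. C1-C5 rises to a double bond. C8-C11 rises to a double bond. C4-C2 rises to a double bond. The formyl group stays on C5 and the methyl group stays on C2. The product is an eight-membered ring.

As drawn, from left to right, this step is an 8 pi electrocyclic ring closure of an octatetraene.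

The barrier is counted from the lowest conformer of the tetraene; the reactant end of the computed path is a coiled form of the chain that lies above that conformer, so a height counted from that end is smaller and is not the barrier of the reaction.

I have four questions. How high is the saddle point? How does that height move with the kind of energy? How does it move with the method, on the same geometries? Where does the step end?

I fix my terms before I quote anything: energies are given in electronic energy at ωB97M-V/def2-TZVP//B3LYP-D3(BJ)/def2-SVP in the gas phase and a barrier is counted from the reactant at its lowest located minimum, unless something else is named.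

I begin with the bare electronic energy, and the calculation places the saddle point at a barrier of 11.2 kcal/mol above the reactant at its lowest located minimum, in electronic energy at ωB97M-V/def2-TZVP//B3LYP-D3(BJ)/def2-SVP in the gas phase.

Now I work through the kinds of energy, one at a time. With zero-point energy included, I have a barrier of 11.1 kcal/mol above the reactant at its lowest located minimum, in electronic energy with zero-point energy at ωB97M-V/def2-TZVP//B3LYP-D3(BJ)/def2-SVP in the gas phase.

The enthalpy of activation is the difference in enthalpy between the saddle point and the reactant, with the zero-point, thermal and pressure-volume terms included.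

For this step I write down a barrier of 10.3 kcal/mol above the reactant at its lowest located minimum, in enthalpy at ωB97M-V/def2-TZVP//B3LYP-D3(BJ)/def2-SVP in the gas phase.

Then I turn to free energy, and I take the plain harmonic treatment. That yields a barrier of 12.9 kcal/mol above the reactant at its lowest located minimum, in free energy (harmonic, 1 atm) at ωB97M-V/def2-TZVP//B3LYP-D3(BJ)/def2-SVP in the gas phase.

I note the same change on the geometry's own method: the barrier, counted from the reactant at its lowest located minimum, rises by 1.7 kcal/mol when free energy (harmonic, 1 atm) takes the place of electronic energy at B3LYP-D3(BJ)/def2-SVP in the gas phase.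

Now the low modes, and I treat them the Grimme way. I get a barrier of 12.1 kcal/mol above the reactant at its lowest located minimum, in free energy (low modes after Grimme, 1 atm) at ωB97M-V/def2-TZVP//B3LYP-D3(BJ)/def2-SVP in the gas phase.

The standard state is the remaining switch, and I try it on both treatments. The harmonic route shows a barrier of 12.9 kcal/mol above the reactant at its lowest located minimum, in free energy (harmonic, 1 M) at ωB97M-V/def2-TZVP//B3LYP-D3(BJ)/def2-SVP in the gas phase.

The Grimme route shows a barrier of 12.1 kcal/mol above the reactant at its lowest located minimum, in free energy (low modes after Grimme, 1 M) at ωB97M-V/def2-TZVP//B3LYP-D3(BJ)/def2-SVP in the gas phase.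

That settles the kinds of energy, so I hold the geometries fixed and swap the method.

With the saddle point and the minima on both sides kept as optimised at B3LYP-D3(BJ)/def2-SVP, the barrier in electronic energy above the reactant at its lowest located minimum in the gas phase comes to 8.2 kcal/mol at B3LYP-D3(BJ)/def2-SVP, 8.9 kcal/mol at B3LYP-D3(BJ)/def2-TZVP, 10.7 kcal/mol at M06-2X/def2-TZVP, 7.3 kcal/mol at PBE0-D3(BJ)/def2-SVP and 11.2 kcal/mol at ωB97M-V/def2-TZVP.

I take the shifts one by one, each against the method that made the geometries. The basis set goes first: going from B3LYP-D3(BJ)/def2-SVP to B3LYP-D3(BJ)/def2-TZVP//B3LYP-D3(BJ)/def2-SVP, in electronic energy in the gas phase, moves the barrier, counted from the reactant at its lowest located minimum, by 0.7 kcal/mol: the two values count as about the same.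

I move on to the next functional: going from B3LYP-D3(BJ)/def2-SVP to M06-2X/def2-TZVP//B3LYP-D3(BJ)/def2-SVP, in electronic energy in the gas phase, raises the barrier, counted from the reactant at its lowest located minimum, by 2.5 kcal/mol.

I finish the comparison with the remaining one: going from B3LYP-D3(BJ)/def2-SVP to PBE0-D3(BJ)/def2-SVP//B3LYP-D3(BJ)/def2-SVP, in electronic energy in the gas phase, moves the barrier, counted from the reactant at its lowest located minimum, by 0.9 kcal/mol: the two values count as about the same.

That leaves the far end of the path, the ring itself.

The step has a reaction energy of -25.0 kcal/mol between the minima at the two ends of the path, in electronic energy at B3LYP-D3(BJ)/def2-SVP in the gas phase.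

The path has a reaction energy of -28.8 kcal/mol between the minima at the two ends of the path, in electronic energy at ωB97M-V/def2-TZVP//B3LYP-D3(BJ)/def2-SVP in the gas phase.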